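`C1CC1[C:7]1=[CH:6][CH:3]=[CH:2][CH2:5][S:4]1`

A: A cyclopropyl group sits on C7. C7 is bonded to S4, and S4 is bonded to the saturated ring carbon C5. The drawn ring has six atoms, one of them sulfur. The step as drawn is `C1CC1[C:7]1=[CH:6][CH:3]=[CH:2][CH2:5][S:4]1>>C1CC1[C:7](=[S:4])/[CH:6]=[CH:3]\[CH:2]=[CH2:5]`.

B: What kind of step is that?

A: As drawn, from left to right, this step is a six-electron ring opening of a 2H-thiopyran, in which the bond from sulfur to the saturated ring carbon breaks, to an open-chain thiocarbonyl compound with a cis middle double bond.

B: Which bonds change, read from the drawing?

A: S4-C5 breaks, S4-C7 rises to a double bond, C5-C2 rises to a double bond and C3-C6 rises to a double bond. C6-C7 drops to a single bond and C2-C3 drops to a single bond.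

B: What would one expect of the energy balance from those structures?

A: The forecaster reasoned that the ring would give up a carbon-sulfur single bond and that the chain would gain a carbon-sulfur double bond plus a terminal alkene. It expected that thiocarbonyl double bond to be weak, with poor overlap between the carbon and sulfur orbitals. The forecaster thought the cyclopropyl group and the conjugated chain would help, but it judged that neither would make up for the lost single bond. The forecaster concluded that the open product would lie uphill of the ring.

B: And the barrier?

A: The forecaster reasoned that a long and fairly weak carbon-sulfur bond would hold the barrier down. It expected the poorly stabilised thiocarbonyl and the uphill balance to push the barrier up.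

B: Now the calculation. How high is the climb?

A: What follows is electronic energy at ωB97M-V/def2-TZVP on geometries from B3LYP-D3(BJ)/def2-SVP in the gas phase, with each barrier counted from the reactant at its lowest located minimum, wherever nothing else is named. The calculation gives a barrier that comes to 31.7 kcal/mol above the reactant at its lowest located minimum, in electronic energy at ωB97M-V/def2-TZVP//B3LYP-D3(BJ)/def2-SVP in the gas phase. On the height of the climb, the blind forecast of 28.0 kcal/mol for the barrier in electronic energy above the reactant at its lowest located minimum at ωB97M-V/def2-TZVP//B3LYP-D3(BJ)/def2-SVP in the gas phase proved 3.7 kcal/mol too low.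

B: And counted from the minimum at the reactant end of the path?

A: That count gives a barrier that comes to 31.7 kcal/mol above the minimum at the reactant end of the path, in electronic energy at ωB97M-V/def2-TZVP//B3LYP-D3(BJ)/def2-SVP in the gas phase.

B: What do other levels give on the same geometries?

A: With the saddle point and the minima on both sides kept as optimised at B3LYP-D3(BJ)/def2-SVP, the barrier in electronic energy above the reactant at its lowest located minimum in the gas phase comes to 24.0 kcal/mol at B3LYP-D3(BJ)/def2-SVP, 23.6 kcal/mol at B3LYP/6-31G(d), 31.1 kcal/mol at ωB97X-D/def2-TZVP and 31.7 kcal/mol at ωB97M-V/def2-TZVP.

B: And the shifts against the level of the geometry itself?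

A: Going from B3LYP-D3(BJ)/def2-SVP to B3LYP/6-31G(d)//B3LYP-D3(BJ)/def2-SVP, in electronic energy in the gas phase, moves the barrier, counted from the reactant at its lowest located minimum, by 0.4 kcal/mol: the two values count as about the same. Going from B3LYP-D3(BJ)/def2-SVP to ωB97X-D/def2-TZVP//B3LYP-D3(BJ)/def2-SVP, in electronic energy in the gas phase, raises the barrier, counted from the reactant at its lowest located minimum, by 7.1 kcal/mol.

B: Where does the step lead?

A: The path ends with a reaction energy of 23.9 kcal/mol between the minima at the two ends of the path, in electronic energy at ωB97M-V/def2-TZVP//B3LYP-D3(BJ)/def2-SVP in the gas phase. The calculation adds a reaction energy of 18.1 kcal/mol between the minima at the two ends of the path, in electronic energy at B3LYP-D3(BJ)/def2-SVP in the gas phase. The two species show a reaction energy of 17.9 kcal/mol between the reactant and the product, each at its lowest located minimum, in electronic energy at ωB97M-V/def2-TZVP//B3LYP-D3(BJ)/def2-SVP in the gas phase. The blind forecast of 9.0 kcal/mol for the reaction energy in electronic energy between the reactant and the product, each at its lowest located minimum at ωB97M-V/def2-TZVP//B3LYP-D3(BJ)/def2-SVP in the gas phase proved 8.9 kcal/mol too low.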